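In `N[CH2:5][C:3](=O)[O:6][CH:7]=O>>N[CH2:5][CH:7]=O.O=[C:3]=[O:6]` the bonds to be made and broken are these: C5-C7 forms, C5-C3 breaks, C7-O6 breaks and C3-O6 rises to a double bond. In this step a carbon-carbon bond forms, a carbon-carbon bond breaks, a carbon-oxygen bond breaks and a carbon-oxygen single bond becomes a double bond; the steps of its class, steps that start from one molecule, taken from two public data sets and computed anew, all share this pattern of bonds between the same elements. Membership goes by the changing bonds and by which of them share an atom, not by what else the molecule bears; the largest member has 10 non-hydrogen atoms.

What is the starting molecule? It is the mixed anhydride of glycine and formic acid. Its chain runs from the amino group through C5, which bears two hydrogens, to C3, the carbonyl carbon of the glycine part, and on through the bridging oxygen O6 to C7, the formyl carbon. C3 bears a doubly bonded oxygen. C7 bears a doubly bonded oxygen and one hydrogen.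

Which atoms react? Four of them, bonded in the sequence C5, C3, O6, C7, and the new bond joins the two ends of that sequence. At the saddle point these reacting atoms form a ring of four atoms.

What comes out? Two molecules. Aminoacetaldehyde is new by the C5-C7 bond: C5 now bears C7 in place of C3, and C7 now bears C5 in place of O6. Carbon dioxide is C3 with its two oxygens, O6 among them, each doubly bonded to it.

The two barriers told here count from the minimum at the reactant end of the path; in this class one molecule passes through the saddle point; all at B3LYP-D3(BJ)/def2-SVP, geometries and harmonic frequencies too, as an ideal gas at 298.15 K and 1 atm. To reach a free energy of activation the electronic barrier is corrected for zero-point energy, for thermal enthalpy and, through minus the temperature times its change, for entropy. A correction of -1.3 kcal/mol leads from this step's barrier of 71.6 kcal/mol in electronic energy to 70.3 kcal/mol in free energy. Over 101 counted steps of the class: a median correction of -2.6 kcal/mol, -4.7 kcal/mol to -1.3 kcal/mol for four in five; this step's correction lies at the upper end of that range. To estimate a further step of this class, take 2.6 kcal/mol off its electronic barrier and expect to be within 2.1 kcal/mol, as for at least four in five counted steps. The rule's answer for this step is 69.0 kcal/mol, the calculated barrier 70.3 kcal/mol; they part by 1.3 kcal/mol: inside the margin.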